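`C[C:8]([O:4][C@H:6](C(F)F)[CH:1]=[CH2:7])=[CH2:9]>>C[C:8](=[O:4])[CH2:9][CH2:7]/[CH:1]=[CH:6]/C(F)F`

`C[C:8]([O:4][C@H:6](c1ccco1)[CH:1]=[CH2:7])=[CH2:9]>>C[C:8](=[O:4])[CH2:9][CH2:7]/[CH:1]=[CH:6]/c1ccco1`

The two reactions shown share their class: either one, taken from left to right as drawn, is a Claisen-type [3,3]-sigmatropic rearrangement of an allyl vinyl or allyl aryl ether, sulfide or amine.

Both the difluoromethyl member and the 2-furyl member carry the same chain of six labelled atoms, C9, C8, O4, C6, C1 and C7, and every bond change named here falls on that chain. The left-hand side of each reaction is an allyl vinyl ether. O4 links C8, which bears a methyl group and a double bond to the methylene end C9, to C6, which bears one hydrogen, the varied group and the vinyl unit C1-C7. The right-hand side of each reaction is a ketone with a carbon-carbon double bond further along its chain. The right-hand side has the new bond C9-C7, and the bond O4-C6 is gone. C8-O4 rises to a double bond, and so does C6-C1. C9-C8 drops to a single bond, and so does C1-C7. The one group that is changed is the substituent on C6: a difluoromethyl group in the difluoromethyl member, a 2-furyl group in the 2-furyl member. On each side of both reactions this group stands directly on C6, an atom whose bonds change. On the left-hand side C6 holds O4 and C1, and on the right-hand side it is one end of the double bond to C1.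

The structures of reactants and products were optimised once, at B3LYP-D3(BJ)/def2-SVP, and their harmonic frequencies come from that level too; one definition serves both members: right-hand side less left-hand side, taken between the reactant and the product, each at its lowest located minimum; the level B3LYP-D3(BJ)/def2-SVP and the gas phase are common to the four reaction energies; a difference of 1.0 kcal/mol or less is too close to call; above that, the lower reaction energy is the more negative or less positive one; free energy is meant at 298.15 K, with each molecule as an ideal gas at 1 atm. In electronic energy the difluoromethyl member shows a reaction energy of -21.5 kcal/mol, the 2-furyl member one of -27.4 kcal/mol; the 2-furyl member's reaction energy is the lower of the two, by 5.9 kcal/mol. The difluoromethyl member's reaction energy in free energy amounts to -22.7 kcal/mol, the 2-furyl member's to -27.8 kcal/mol: the 2-furyl member is lower in reaction energy by 5.1 kcal/mol. Run the 2-furyl member's reaction forwards and the difluoromethyl member's backwards, on paper: the energy of that exchange is the 2-furyl member's reaction energy less the difluoromethyl member's. From electronic energy to free energy, -1.2 kcal/mol is the shift of the difluoromethyl member's reaction energy and -0.4 kcal/mol that of the 2-furyl member's; the difference between the two changes by 0.8 kcal/mol, from -5.9 kcal/mol to -5.1 kcal/mol. The count for this class covers 1,477 pairs built from 1,515 reactions: signs aside, the median is 0.7 kcal/mol for a reaction energy's shift and 0.6 kcal/mol for a difference's change, and 1.2 kcal/mol bounds the change in eight pairs out of ten; of 1,083 pairs with a lower member in electronic energy, that member is still the lower in free energy in 939, the other one in none, and the call is too close in 144; that count includes this pair. On a further pair from this class, the difference in free energy can be put equal to the one in electronic energy, a rule that is off by 1.2 kcal/mol or less eight times out of ten; the ranking is kept in 939 of 1,083 ranked pairs; single reaction energies are shifted more, but less than twice as much: 0.7 kcal/mol against 0.6 kcal/mol in the median; the accuracy of the harmonic treatment is not what these counts test. For this pair the rule is off by 0.8 kcal/mol, a miss within the 1.2 kcal/mol that covers eight pairs in ten; the ranking is the same both times: the 2-furyl member lies lower in electronic energy and in free energy.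

How often such an estimate holds was counted on some computed cases of the class; for further cases it may hold less often.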